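The nitro member: `[CH2:4]=[N+:7]=[N-:5].C[C:9]([N+](=O)[O-])=[CH2:3]>>C[C@@:9]1([N+](=O)[O-])[N:5]=[N:7][CH2:4][CH2:3]1`. The trimethylsilyl member: `[CH2:4]=[N+:7]=[N-:5].C[Si](C)(C)[C:9](C)=[CH2:3]>>C[Si](C)(C)[C@:9]1(C)[N:5]=[N:7][CH2:4][CH2:3]1`.

Each of the two reactions drawn here, read from left to right, is a 1,3-dipolar cycloaddition of a diazo compound to an alkene.

Common to the nitro member and the trimethylsilyl member is the diazo compound, diazomethane, whose carbon C4 carries two hydrogens and is joined to the central nitrogen N7, with N5 at the terminal position. Common to them as well is the reacting part of the alkene: a methylene end, C3, doubly bonded to C9, and a methyl group on C9. Two bonds form in each reaction, C4-C3 between the two methylene carbons and N5-C9 between the terminal nitrogen and the substituted alkene carbon. No bond is drawn as breaking: C4-N7 drops to a single bond, and C3-C9 drops to a single bond. The one group that is changed stands on C9. In the nitro member the other substituent of C9 is a nitro group, bound through its nitrogen; in the trimethylsilyl member it is a trimethylsilyl group, bound through silicon. C9 is itself one end of the new bond N5-C9. The changed group therefore sits directly on a reacting atom. Each product is a ring of five atoms, C9, N5, N7, C4 and C3, with a double bond between N5 and N7. In the ring, C9 keeps its methyl group and carries the nitro group in the one product, the trimethylsilyl group in the other.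

The kind of energy and the medium stay the same throughout: electronic energy, in the gas phase; at 1.0 kcal/mol or less a gap counts as too close to call; both levels are asked on one set of geometries, optimised at B3LYP-D3(BJ)/def2-SVP; both members' barriers are counted from the separated molecules.

For the nitro member the barrier at M06-2X/def2-TZVP is 9.6 kcal/mol, for the trimethylsilyl member it is 16.0 kcal/mol: the nitro member has the lower one, by 6.4 kcal/mol.

At ωB97M-V/def2-TZVP the barrier is 9.4 kcal/mol for the nitro member and 14.7 kcal/mol for the trimethylsilyl member; the gap is 5.3 kcal/mol, and the lower barrier is the nitro member's.

The barriers move by -0.2 kcal/mol for the nitro member and by -1.3 kcal/mol for the trimethylsilyl member between M06-2X/def2-TZVP and ωB97M-V/def2-TZVP; the gap, the trimethylsilyl member's barrier less the nitro member's, goes from +6.4 kcal/mol to +5.3 kcal/mol: a move of 1.1 kcal/mol.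

With 131 pairs of 148 reactions of this class counted, a gap moves by 0.3 kcal/mol in the median where a barrier moves by 1.2 kcal/mol (sizes alone), and by 0.6 kcal/mol or less in eight pairs of ten; among the 109 pairs with a called gap at M06-2X/def2-TZVP the order is the same at ωB97M-V/def2-TZVP for 108, the other way round for none and too close to call for 1; this pair is one of those counted.

For a further pair of this class, the gap at M06-2X/def2-TZVP carries over to ωB97M-V/def2-TZVP as it is, within 0.6 kcal/mol in eight cases of ten; a single barrier is another matter: its median move, 1.2 kcal/mol, is at least twice the gap's, 0.3 kcal/mol; these numbers leave aside how near either level comes to the truth.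

With 1.1 kcal/mol, the move of this pair's gap lies beyond the 0.6 kcal/mol that eight of ten keep; and the order stands: the lower barrier is the nitro member's at M06-2X/def2-TZVP and at ωB97M-V/def2-TZVP.

How often such an estimate holds was counted on some computed cases of the class; for further cases it may hold less often.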